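`c1cc(-c2ccoc2)[n:1][c:2]([N:3]=[N+:4]=[N-:6])c1>>c1cc(-c2ccoc2)[n:1]2[n:6][n:4][n:3][c:2]2c1`

`COC(=O)c1ccc(-c2ccc[c:2]([N:3]=[N+:4]=[N-:6])[n:1]2)cc1>>COC(=O)c1ccc(-c2ccc[c:2]3[n:3][n:4][n:6][n:1]23)cc1`

Taken from left to right as drawn, each of the two reactions is an azide-tetrazole ring closure.

Both members share one core on the left-hand side: a six-membered ring that holds the ring nitrogen N1 and its neighbour C2, with an azide chain on C2. In that chain N3 is bonded to C2, N4 stands in the middle and N6 is the free end. As drawn, N4 carries a positive formal charge and N6 a negative one. On the right-hand side of each reaction stands a fused bicyclic molecule: the six-membered ring shares N1 and C2 with a five-membered tetrazole ring made up of N1, N6, N4, N3 and C2, and the two formal charges are gone. The one bond that the right-hand side has and the left-hand side has not is N1-N6; no connection between two atoms of the left-hand side is gone. The group that changes is the substituent on the ring neighbour of N1 other than C2. In the 3-furyl member it is a five-membered ring with one oxygen, joined through its carbon at position three; in the 4-(methoxycarbonyl)phenyl member it is a benzene ring with an ester group para to the point of attachment. On both sides of both reactions the carbon bearing this group is bonded to N1, so the group stands one atom away from N1.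

A difference of 1.0 kcal/mol or less is too close to call; above that, the lower reaction energy is the more negative or less positive one; gas phase and electronic energy are common to the four reaction energies; for both members the reaction energy is taken between the reactant and the product, each at its lowest located minimum, right-hand side less left-hand side; reactants and products keep the structures optimised at B3LYP-D3(BJ)/def2-SVP, at whichever level their energy is computed.

For the reaction energy at B3LYP-D3(BJ)/def2-SVP the calculation returns 0.0 kcal/mol for the 3-furyl member and 3.4 kcal/mol for the 4-(methoxycarbonyl)phenyl member, so that the 3-furyl member lies 3.4 kcal/mol lower.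

The reaction energies at B3LYP-D3(BJ)/def2-TZVP are 0.3 kcal/mol (the 3-furyl member) and 3.0 kcal/mol (the 4-(methoxycarbonyl)phenyl member); the two differ by 2.7 kcal/mol, with the 3-furyl member the lower.

Run the 4-(methoxycarbonyl)phenyl member's reaction forwards and the 3-furyl member's backwards, on paper: the energy of that exchange is the 4-(methoxycarbonyl)phenyl member's reaction energy less the 3-furyl member's.

The shifts from B3LYP-D3(BJ)/def2-SVP to B3LYP-D3(BJ)/def2-TZVP are +0.3 kcal/mol (the 3-furyl member) and -0.4 kcal/mol (the 4-(methoxycarbonyl)phenyl member); the difference between the two changes by 0.7 kcal/mol, from +3.4 kcal/mol to +2.7 kcal/mol.

From 391 reactions of this class 447 pairs were formed and counted: 0.1 kcal/mol is the median size of a difference's change, 0.1 kcal/mol that of a reaction energy's shift; in eight pairs out of ten the change is 0.3 kcal/mol or less; for the 162 pairs that can be ranked at B3LYP-D3(BJ)/def2-SVP, the ranking at B3LYP-D3(BJ)/def2-TZVP is the same in 153, reversed in none and too close to call in 9; this pair is one of the pairs counted for the class.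

If a pair is a new one of this class, take the difference as it stands at B3LYP-D3(BJ)/def2-SVP and use that value at B3LYP-D3(BJ)/def2-TZVP: eight pairs out of ten stay within 0.3 kcal/mol; the lower member stays the lower in 153 of 162 pairs that can be ranked; single reaction energies are shifted no more than differences in this class: 0.1 kcal/mol against 0.1 kcal/mol in the median; what is measured is the change of level, not the error of either level.

Held against that rule, this pair's difference changes by 0.7 kcal/mol, outside the rule's 0.3 kcal/mol; the 3-furyl member stays the lower member, at B3LYP-D3(BJ)/def2-SVP and at B3LYP-D3(BJ)/def2-TZVP.

How often such an estimate holds was counted on some computed cases of the class; for further cases it may hold less often.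

With the geometries unchanged, a better level, ωB97M-V/def2-TZVP, gives reaction energies of -4.7 kcal/mol for the 3-furyl member and -2.5 kcal/mol for the 4-(methoxycarbonyl)phenyl member. In electronic energy each step is therefore downhill, not uphill.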